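Groups at the reacting ends of `O=[C:9]=[CH:3]/[CH:8]=[C:1](/C(F)(F)F)[CH:5]=[CH2:7]>>O=[C:9]1[CH2:7][CH:5]=[C:1](C(F)(F)F)[CH:8]=[CH:3]1`: C9 is the ketene carbon, double-bonded to the oxygen and to C3, and C7 is a terminal methylene end, double-bonded to C5. The trifluoromethyl group sits on C1, next to C5 and two bonds away from C7, while C3, C8 and C5 each carry one hydrogen. As drawn, from left to right, this step is a six-electron ring closure of a dienylketene to a cyclohexa-2,4-dienone. The open chain runs C9, C3, C8, C1, C5, C7, and as drawn C3 and C5 stand cis across C8-C1. C9-C7 forms and closes a six-membered ring. C9-C3 drops to a single bond, C8-C1 drops to a single bond and C5-C7 drops to a single bond. C3-C8 rises to a double bond and C1-C5 rises to a double bond. In `O=[C:9]1[CH:3]=[CH:8][C:1](C(F)(F)F)=[CH:5][CH2:7]1`, C9 is a ring carbonyl carbon bonded to C7, and C7 is a methylene carbon between C9 and C5. Gas phase, electronic energies, barriers from the reactant at its lowest located minimum; the geometries come from B3LYP-D3(BJ)/def2-SVP. -1.0 kcal/mol: by so much this step's barrier moves from M06-2X/def2-TZVP, 13.7 kcal/mol, to ωB97M-V/def2-TZVP, 12.7 kcal/mol. Over 115 steps of the class, computed alike, that change has a median of -0.7 kcal/mol; its middle eight tenths run from -1.1 kcal/mol to -0.4 kcal/mol: this step lies inside that span. Take the barrier at M06-2X/def2-TZVP of a next step computed alike and add the median of its class; the barrier at ωB97M-V/def2-TZVP should lie within 0.4 kcal/mol of that: in the class itself that held for eight of ten or more of the steps. This step's own barriers, 13.7 kcal/mol at M06-2X/def2-TZVP and 12.7 kcal/mol at ωB97M-V/def2-TZVP, differ by 1.0 kcal/mol; the class's median added gives a sum of 13.0 kcal/mol, 0.3 kcal/mol away: within the allowance. This step belongs to the 115 steps counted.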